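The ring of atoms in which the bonds change holds five atoms at the transition state, and they come from this reaction: `[CH2:9]=[S+:6][O-:4].O=C/[CH:5]=[CH:8]/c1ccco1>>O=C[C@H:5]1[CH2:9][S:6][O:4][C@@H:8]1c1ccco1`. Going round that ring at the saddle point, I pass C9, S6, O4, C8 and C5, and then return to C9. The transition state is exo, with the aldehyde carbonyl group s-trans to the reacting C5-C8 double bond.

I take the partners one at a time, the way I would draw them at my desk. The left-hand partner is three atoms long. C9 is a methylene end joined by a double bond to S6, S6 bears a formal plus charge, and O4 hangs on S6 by a single bond and bears a formal minus charge. The other partner is an alkene with a trans double bond between C5 and C8. C5 carries the aldehyde group. C8 carries the furan ring, joined through the ring carbon next to the furan oxygen.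

Which end of the three-atom partner goes to which alkene carbon? The drawn product answers that: the methylene carbon C9 ends up on C5, the carbon with the aldehyde group, and O4 ends up on C8, the carbon with the furan ring. Two bonds form, C9-C5 and O4-C8. C9-S6 drops to a single bond. C5-C8 drops to a single bond. S6-O4 is drawn as a single bond on both sides. The plus on S6 and the minus on O4 are gone from the drawn product, which is neutral. That product has a five-membered ring with sulfur and oxygen side by side, and the aldehyde group and the furan ring stand unchanged as drawn on C5 and C8, which are now stereocentres.

How high is the pass to that ring?

Each number in a solvent rests on single points at the gas-phase geometries, in electronic energy at B3LYP-D3(BJ)/def2-SVP, and is set against the gas phase; the barrier is counted from the complex of the two partners; up to 0.5 kcal/mol counts as about the same. The calculation gives this step a barrier of 17.1 kcal/mol in the gas phase. In acetonitrile the conductor-like model lowers the barrier by 0.4 kcal/mol and SMD lowers it by 1.5 kcal/mol: the first counts as about the same as in the gas phase. In toluene the conductor-like model lowers the barrier by 0.2 kcal/mol and SMD lowers it by 1.0 kcal/mol: the first counts as about the same as in the gas phase. In the conductor-like model the barrier comes out about the same in acetonitrile and in toluene: 0.2 kcal/mol apart. Charges are IAO charges. The labelled atoms are C9, S6 and O4 of the three-atom partner and C5 and C8 of the alkene, and at them C9-C5 and O4-C8 form and C9-S6 and C5-C8 drop to single bonds. The labelled atoms bear 0.45 e less charge, whatever its sign, at the transition state than at the reactant end of the path. Of every 100 steps computed alike whose labelled atoms bear over 0.10 e less charge, signs aside, at the transition state, acetonitrile in the conductor-like model lowers the barrier in 30, leaves it about the same in 35 and raises it in 35: this step is one of the 35 with about the same barrier; in SMD acetonitrile lowers this step's barrier. On the same geometries the more reliable ωB97M-V/def2-TZVP gives this step a gas-phase barrier of 25.1 kcal/mol.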